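Notes to self on the amide-to-imidate shift. Start from what is drawn. In `OC[CH2:8][NH:6][CH:7]=[O:3]` the methylene carbon C8 is bonded to the amide nitrogen N6, and N6 is bonded to the formyl carbon C7, which carries the carbonyl oxygen O3. The product is `[H]/[N:6]=[CH:7]/[O:3][CH2:8]CO`. C8-N6 breaks and C8-O3 forms, and the reacting atoms C8, N6, C7 and O3 make a ring of four atoms at the transition state. The second reaction, `N#C[CH2:8][NH:6][CH:7]=[O:3]>>[H]/[N:6]=[CH:7]/[O:3][CH2:8]C#N`, is the same step with one change. The group on C8 is hydroxymethyl in one member and cyano in the other. The varied group sits directly on the atom that trades one bond for another.

What would one guess from the structures alone? The forecaster reasoned that a cyano group on C8 could spread the electron density brought in by the attacking oxygen, and that this should stabilise the transition state. The forecaster thought that the hydroxymethyl group would offer no such conjugation. It also expected the hydroxyl hydrogen to fold back onto O3 in the reactant minimum, and it reasoned that this contact would weaken on the way up. To the forecaster both effects should point one way, with the cyano member expected to have the easier climb by a clear margin.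

Conventions for the energies: barriers are counted from the minimum at the reactant end of the path; unless something else is named they are given in electronic energy, in the gas phase, at ωB97M-V/def2-TZVP//B3LYP-D3(BJ)/def2-SVP. On the two barriers, the blind forecast that the cyano member would have the lower barrier does not hold: the barrier in electronic energy above the minimum at the reactant end of the path at ωB97M-V/def2-TZVP//B3LYP-D3(BJ)/def2-SVP in the gas phase for the hydroxymethyl member, 70.4 kcal/mol, is lower than that for the cyano member, 74.1 kcal/mol. From one member to the other, the calculation gives that the barrier in electronic energy above the minimum at the reactant end of the path at ωB97M-V/def2-TZVP//B3LYP-D3(BJ)/def2-SVP in the gas phase of the cyano member lies 3.7 kcal/mol above that of the hydroxymethyl member. On the size, the blind forecast of 3.0 kcal/mol for the gap by which the cyano member would lie below the other, both barriers taken in electronic energy above the minimum at the reactant end of the path at ωB97M-V/def2-TZVP//B3LYP-D3(BJ)/def2-SVP in the gas phase, came out 6.7 kcal/mol too large. As for where the step ends, the reaction energy in electronic energy between the minima at the two ends of the path at ωB97M-V/def2-TZVP//B3LYP-D3(BJ)/def2-SVP in the gas phase for the hydroxymethyl member, 17.6 kcal/mol, and that for the cyano member, 16.9 kcal/mol, are about the same.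

Now the transition states, bond by bond. A note on definitions: charges are IAO charges and bond orders are Wiberg bond orders in the IAO basis, at B3LYP-D3(BJ)/def2-SVP. The breaking bond at C8 is the one to ask about at the start, and the calculation finds that the share of its change in bond order that C8-N6 has made at the transition state of the hydroxymethyl member, 66%, and the share of its change in bond order that N6-C8 has made at the transition state of the cyano member, 61%, are about the same. For the forming bond, the share of its change in bond order that C8-O3 has made at the transition state of the hydroxymethyl member, 39%, and the share of its change in bond order that O3-C8 has made at the transition state of the cyano member, 39%, are about the same. Within each member, at the transition state of the hydroxymethyl member, C8-N6 is further along than C8-O3, and at the transition state of the cyano member, O3-C8 is less advanced than N6-C8. On position along the path, the transition state is central in both members.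

Next the charges on the reacting atoms. At the carbon that bears the varied group, the charge on C8 at the transition state of the hydroxymethyl member, -0.06 e, is more positive than that at the transition state of the cyano member, -0.13 e. At the departing nitrogen, the charge on N6 at the transition state of the cyano member, -0.46 e, is more positive than that at the transition state of the hydroxymethyl member, -0.51 e. At the arriving oxygen, the charge on O3 at the transition state of the cyano member, -0.43 e, is more positive than that at the transition state of the hydroxymethyl member, -0.49 e. Which charge goes with the barrier in this pair? In this pair the lower barrier in electronic energy above the minimum at the reactant end of the path at ωB97M-V/def2-TZVP//B3LYP-D3(BJ)/def2-SVP in the gas phase goes with the more negative charge on O3 at the transition state.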